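The bonds that have to be made and broken are read off the labelled atoms of the reaction `C[C@H:3]1[C:4](=[O:5])[CH2:6][CH:2]=[C:1]1c1cccc(C#N)c1>>C/[CH:3]=[C:1](\c1cccc(C#N)c1)[CH:2]=[CH2:6].[C-:4]#[O+:5]`. As drawn, from left to right, this step is a cheletropic loss of carbon monoxide from a cyclic ketone to a diene. The reactant is built on a five-membered ring of C1, C2, C6, C4 and C3. C4 is the carbonyl carbon: it carries O5 through a double bond and has C3 and C6 as its two ring neighbours. C3 is a stereocentre bearing one hydrogen and a methyl group, and it is bonded to C1. C6 is a methylene carbon, bonded to C2. The ring's carbon-carbon double bond joins C1 and C2; C2 bears one hydrogen, and C1 bears a meta-cyanophenyl group. Two bonds break, C3-C4 and C6-C4, and both of them belong to C4. No bond forms between atoms that were unbonded in the reactant. The other changes are changes of order. C4-O5 rises to a triple bond, and C4 and O5 make up the carbon monoxide. C3-C1 rises to a double bond, C2-C6 rises to a double bond, and C1-C2 drops to a single bond. The diene is an open chain of C3, C1, C2 and C6, and its one remaining ring is the aryl ring. C6 is now a terminal methylene end, and C3 is no longer a stereocentre. As drawn, the methyl group on C3 and the aryl group on C1 stand on the same side of the C3-C1 double bond. The cyano group appears unchanged on both sides of the arrow. Both barriers count from the reactant at its lowest located minimum, at B3LYP-D3(BJ)/def2-SVP in the gas phase, with geometries and harmonic frequencies of that level; in this class one molecule passes through the saddle point. Vibrations keep half a quantum each even at absolute zero: the zero-point energy; its change on the way to the saddle point goes into the barrier. This reaction's barrier: 53.3 kcal/mol in electronic energy, 50.7 kcal/mol with zero-point energy; the correction is -2.6 kcal/mol. Four in five of 383 counted reactions of the class show a correction from -2.8 kcal/mol to -2.3 kcal/mol, median -2.5 kcal/mol. What to try on a further reaction of the class: take off 2.5 kcal/mol, allow a margin of 0.3 kcal/mol; at least four cases in five stayed inside that. 53.3 kcal/mol less 2.5 kcal/mol leaves 50.8 kcal/mol; computed: 50.7 kcal/mol; the gap, 0.1 kcal/mol, lies inside the margin.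

How often such an estimate holds was counted on some computed cases of the class; for further cases it may hold less often.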